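A: The bonds to name in `c1(C(/[CH:3]=[CH:9]/c2c3c(ccc2)cccc3)=O)c(cc(OC)cc1OC)O.[CH:6]1[CH:1]=[CH:4]C[CH:7]=1>>[CH:6]1[C@@H:7]2[C@H:9]([C@H:3](C(c3c(O)cc(OC)cc3OC)=O)[C@@H:4](C2)[CH:1]=1)c1cccc2c1cccc2` are C9-C7 and C3-C4: each one forms. C3-C9 turns into a single bond, C7-C6 turns into a single bond, C1-C4 falls to a single bond, and C6-C1 becomes a double bond.

B: And what breaks?

A: Nothing, as drawn.

B: What sits on the reacting atoms?

A: C3 carries the carbonyl group, which joins a benzene ring bearing a hydroxyl group and two methoxy groups. C9 carries a naphthyl group. C7 and C4 are the ends of the cyclopentadiene, linked through its methylene group.

B: The alkene carbons of the substrate bear different groups. Do the forming bonds have one length at the transition state, or has one come further?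

A: This is a Diels-Alder reaction.

B: The lengths, then?

A: C9-C7 in the transition state, 2.11 Å, is shorter than C3-C4, 2.32 Å. The computation gives C9-C7 of length 1.57 Å at the path's product end, beside C3-C4 measuring 1.57 Å at the path's product end.

B: And the bonds of the two reactants?

A: To be clear, GFN2-xTB gave the Wiberg bond orders and the charges. For the bonds that form, the optimised structure shows a bond order of 0.37 for C9-C7 at the saddle and a bond order of 0.25 for C3-C4. The alkene of the substrate has a bond order of 1.40 for C3-C9. The cyclopentadiene has a bond order of 1.43 for C7-C6, a bond order of 1.39 for C6-C1 and a bond order of 1.49 for C1-C4.

B: Which partner gives electrons?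

A: On charge, the cyclopentadiene has given up electron density at the transition state, and the substrate has taken up electron density at the saddle point.

B: How high does the barrier lie?

A: For the energies, barriers are counted from the separated molecules, in gas-phase electronic energy. The origin of structures and energies is the neural network potential OrbMol v2. The potential mimics ωB97M-V with def2-TZVPD. Geometries and energies both include a correction from a small network trained on like steps at the potential's target DFT level. This step has a barrier that comes to 11.4 kcal/mol. The barrier comes from a single starting conformer.

B: And where does the step finish?

A: It comes with a -26.5 kcal/mol reaction energy between the isolated, relaxed molecules of both sides. The carbonyl group on the alkene lies under the diene (endo), and the other approach is not told here.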